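Look at the step as drawn, `Cl/[CH:6]=[CH:1]\[CH:5]=[CH2:3].N#C[C:7]#[C:4]C#N>>N#C[C:7]1=[C:4](C#N)[C@@H:6](Cl)[CH:1]=[CH:5][CH2:3]1`, and start with the groups: what sits on the reacting atoms? On the left, C6 carries a chlorine and a hydrogen, C3 is a methylene end with two hydrogens, and C4 and C7 each carry a cyano group. As drawn, from left to right, this step is a Diels-Alder reaction with an alkyne as the dienophile. What are the two molecules, then? The chlorinated one is an open chain of four carbons, C6, C1, C5 and C3, with double bonds at C1-C6 and C3-C5 and a single bond at C1-C5 between them. The other is a chain whose middle is the triple bond C7-C4, capped by a cyano group at each end. What do you find on the right? One molecule, with a ring of six carbons. Which bonds are new? C3-C7 forms and C6-C4 forms. Which are gone? C1-C6 drops to a single bond, C3-C5 drops to a single bond, and C1-C5 rises to a double bond. C7-C4, triple on the left, is a double bond on the right. And C6? It now holds the chlorine, a hydrogen, C1 and C4, with its configuration drawn. Both levels are run on one set of geometries, from B3LYP-D3(BJ)/def2-SVP; all energies are electronic energies in the gas phase; by reaction energy is meant the difference between the separate, relaxed molecules of the two sides. This step's reaction energy reads -63.8 kcal/mol at M06-2X/def2-TZVP and -68.0 kcal/mol at ωB97M-V/def2-TZVP; the shift is -4.2 kcal/mol. Among the 121 steps counted for this class, the same change of level shifts the reaction energy by -4.1 kcal/mol in the median, by -5.1 kcal/mol to -3.3 kcal/mol in eight of ten; this step, one of those counted, lies inside that span. As to a further step of the class, the class's rule gives that step's reaction energy at ωB97M-V/def2-TZVP as the one at M06-2X/def2-TZVP less 4.1 kcal/mol, with a margin of 1.0 kcal/mol, as far as that span reaches from the median; what the margin covers is the shift's spread among the counted steps, not the error of either level. This step by the rule: -63.8 kcal/mol less 4.1 kcal/mol comes to -67.9 kcal/mol; at ωB97M-V/def2-TZVP the calculation gives -68.0 kcal/mol, 0.1 kcal/mol away, inside the margin.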